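I start with the two drawn molecules, `CC(=O)[CH:6]=[N+:4]=[N-:9]` and `CS(=O)(=O)[C:8](C)=[CH2:2]`. In the diazo compound, C6 carries one hydrogen and an acetyl group. C6 is joined to N4, and N4 to the terminal N9. N4 is drawn with a positive formal charge, N9 with a negative one. In the alkene, C2 is a plain methylene end. C8 carries a methyl group and a methylsulfonyl group.

Now the product, `CC(=O)[C@@H:6]1[N:4]=[N:9][C@@:8](C)(S(C)(=O)=O)[CH2:2]1`. Two new bonds are needed. C6-C2 forms. N9-C8 forms. C6-N4 drops to a single bond. C2-C8 drops to a single bond. The molecule as drawn now holds a ring of five members, and both formal charges are gone.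

At the saddle point the reacting atoms C6, N4, N9, C8 and C2 form a ring of five atoms, with the acetyl carbonyl group s-trans to the C6-N4 bond. All geometries come from B3LYP-D3(BJ)/def2-SVP in the gas phase; the other levels are single points on them.

What do I want to know? How high is the barrier at the geometry's own level? What do the other two levels make of it? I fix the convention before any energy: unless something else is named, an energy here is an electronic energy at B3LYP-D3(BJ)/def2-SVP in the gas phase, and a barrier is counted from the separated molecules.

I commit to the barriers now. In the calculation, on the geometries optimised at B3LYP-D3(BJ)/def2-SVP, the saddle point's and those of the minima on both sides, the barrier in electronic energy above the separated molecules in the gas phase comes to 10.1 kcal/mol at B3LYP-D3(BJ)/def2-SVP, 11.8 kcal/mol at M06-2X/6-31G(d) and 12.6 kcal/mol at PBE0-D3(BJ)/def2-TZVP.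

Next the reaction energies, same order of levels. For the geometry's own level I note a reaction energy in electronic energy between the separate, relaxed molecules of the two sides at B3LYP-D3(BJ)/def2-SVP in the gas phase that comes to -32.4 kcal/mol. The second level yields a reaction energy in electronic energy between the separate, relaxed molecules of the two sides at M06-2X/6-31G(d)//B3LYP-D3(BJ)/def2-SVP in the gas phase that comes to -39.1 kcal/mol. The third has a reaction energy in electronic energy between the separate, relaxed molecules of the two sides at PBE0-D3(BJ)/def2-TZVP//B3LYP-D3(BJ)/def2-SVP in the gas phase that comes to -34.2 kcal/mol.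

Then the shifts of the barrier against the geometry's own level. Going from B3LYP-D3(BJ)/def2-SVP to M06-2X/6-31G(d)//B3LYP-D3(BJ)/def2-SVP, in electronic energy in the gas phase, raises the barrier, counted from the separated molecules, by 1.7 kcal/mol. Going from B3LYP-D3(BJ)/def2-SVP to PBE0-D3(BJ)/def2-TZVP//B3LYP-D3(BJ)/def2-SVP, in electronic energy in the gas phase, raises the barrier, counted from the separated molecules, by 2.5 kcal/mol.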